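Notes on `CN[NH2:5].[H]/N=[C:2](/C)[CH2:1]C>>C[CH3:1].[H]/N=[C:2](/C)[NH:5]NC`. Reading the drawing before anything else. C2 is the imine carbon of `[H]/N=[C:2](/C)[CH2:1]C`: it carries the doubly bonded nitrogen with its hydrogen, a methyl group, and C1, the methylene of an ethyl group. N5 is the terminal nitrogen of `CN[NH2:5]`; it carries H5 and a further hydrogen, and its neighbour is the nitrogen that bears the methyl group. Two bonds form and two break. C2-N5 forms and C1-H5 forms; N5-H5 breaks and C1-C2 breaks. The products are `CC` and `[H]/N=C(/C)NNC`. The four reacting atoms close a ring of four atoms at the transition state.

What would one expect from the structures alone? The forecaster reasoned that an ethyl group should be a very poor leaving group, with nothing to stabilise carbanion character on C1. It reasoned that handing H5 to C1 is therefore essential, and that this would happen at a poor angle inside the small ring, so the barrier should be high. The forecaster thought the electrophilic imine carbon and the neighbouring nitrogen lone pair in the hydrazine would help somewhat. For the geometry, the forecaster pictured N5 as largely bound to C2, which should make N5 ammonium-like and acidic. It expected C1-C2 to be strongly stretched, so that C1 would become basic enough to take the hydrogen. H5 should still sit closer to N5, with N5-H5 stretched only a little. The forecaster concluded that C1-C2 would have lost more bond order than N5-H5.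

Bond orders (Wiberg, IAO basis) and IAO charges are ours, at B3LYP-D3(BJ)/def2-SVP on the geometries of the RGD1 data set. The saddle point and the energies are that set's own: electronic energies at B3LYP-D3/TZVP in the gas phase, each side as the set optimised it, each molecule on its own. The set assigned the saddle point to this reaction with a trained classifier, and it reports no path followed from it at a DFT level.

How do the four distances look? The optimised saddle point has lengths of 1.71 Å for C1-H5 and 1.63 Å for C2-N5 and 1.11 Å for N5-H5 and 2.27 Å for C1-C2 at the transition state. On the carbon-carbon distance, the forecast of 2.10 Å for C1-C2 was 0.17 Å too short. The forecast of 1.20 Å for N5-H5 was 0.09 Å too long, which counts as a hit.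

How far has each bond come? For the two heavy-atom bonds: C1-C2 has made 67% of its change in bond order, and C2-N5 has made 64% of its change in bond order. For the two bonds to H5: N5-H5 has made 32% of its change in bond order, and C1-H5 has made 20% of its change in bond order. Concerning the two breaking bonds, the blind forecast that C1-C2 would be further along than N5-H5 at the transition state holds: at the transition state, C1-C2 is further along than N5-H5. Where that places the whole ring: on average the four forming and breaking bonds stand at 46% of their change in bond order at the transition state, and the saddle point is central.

Now the energies. The calculation gives a barrier of 76.4 kcal/mol above the separate reactants. As for that height, the blind forecast of 76.0 kcal/mol for the barrier was 0.4 kcal/mol too low, which counts as a hit. Comparing the two sides yields a reaction energy of -9.9 kcal/mol. The back reaction has a reverse barrier above the separate products that comes to 86.2 kcal/mol.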